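In `COC[C@H:3]([CH3:1])[O:6][CH:5]=[O:9]` the carbon C3 carries one hydrogen, the methyl carbon C1, a methoxymethyl group and the oxygen O6 of a formate group. O6 is bonded to C5, and C5 carries the carbonyl oxygen O9. The step as drawn is `COC[C@H:3]([CH3:1])[O:6][CH:5]=[O:9]>>COC[CH:3]=[CH2:1].[O:6]=[CH:5][OH:9]`.

The step drawn here, read from left to right, is an ester pyrolysis (syn elimination of an acid from a carboxylic or carbonic ester).

What has to change? The H1-C1 bond breaks, H1-O9 forms and C3-O6 breaks. C1-C3 rises to a double bond, O6-C5 gains double-bond character and C5-O9 drops to a single bond. The reacting atoms form a ring of six atoms at the transition state, and the products are `C=CCOC` and `O=CO`.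

How high should the climb be, and how far uphill should the step end? The forecaster reasoned that positive charge should build up at C3. A secondary carbon would carry that charge better than a primary one. The methoxymethyl group was thought to offset a small part of this through inductive withdrawal. The small formate group should leave O9 unhindered and relatively basic. The forecaster concluded that the barrier should sit somewhat below that of a primary ester. The forecaster judged that the bonds lost and the bonds gained should nearly balance in electronic energy, with the balance slightly on the uphill side.

How high is the climb in the calculation? What follows is electronic energy at ωB97M-V/def2-TZVP on geometries from B3LYP-D3(BJ)/def2-SVP in the gas phase wherever nothing else is named, with each barrier counted from the reactant at its lowest located minimum. The calculation finds a 49.7 kcal/mol barrier in electronic energy above the reactant at its lowest located minimum at ωB97M-V/def2-TZVP//B3LYP-D3(BJ)/def2-SVP in the gas phase. For the height of the climb, the blind forecast of 43.0 kcal/mol for the barrier in electronic energy above the reactant at its lowest located minimum at ωB97M-V/def2-TZVP//B3LYP-D3(BJ)/def2-SVP in the gas phase came out 6.7 kcal/mol too low.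

What becomes of this number in the other kinds of energy? Zero-point energy is the energy of vibration that every molecule keeps in its lowest vibrational state. With it the saddle point stands at a 45.3 kcal/mol barrier in electronic energy with zero-point energy above the reactant at its lowest located minimum at ωB97M-V/def2-TZVP//B3LYP-D3(BJ)/def2-SVP in the gas phase. Enthalpy brings a 45.1 kcal/mol barrier in enthalpy above the reactant at its lowest located minimum at ωB97M-V/def2-TZVP//B3LYP-D3(BJ)/def2-SVP in the gas phase. Free energy brings a 45.4 kcal/mol barrier in free energy (harmonic, 1 atm) above the reactant at its lowest located minimum at ωB97M-V/def2-TZVP//B3LYP-D3(BJ)/def2-SVP in the gas phase. Going from electronic energy to free energy (harmonic, 1 atm) at B3LYP-D3(BJ)/def2-SVP in the gas phase lowers the barrier, counted from the reactant at its lowest located minimum, by 4.3 kcal/mol. The treatment of the low modes gives a 45.4 kcal/mol barrier in free energy (low modes after Grimme, 1 atm) above the reactant at its lowest located minimum at ωB97M-V/def2-TZVP//B3LYP-D3(BJ)/def2-SVP in the gas phase. A change of standard state gives a 45.4 kcal/mol barrier in free energy (harmonic, 1 M) above the reactant at its lowest located minimum at ωB97M-V/def2-TZVP//B3LYP-D3(BJ)/def2-SVP in the gas phase, and both changes in place give a 45.4 kcal/mol barrier in free energy (low modes after Grimme, 1 M) above the reactant at its lowest located minimum at ωB97M-V/def2-TZVP//B3LYP-D3(BJ)/def2-SVP in the gas phase.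

Where does the step lead? The path has an 8.6 kcal/mol reaction energy in electronic energy between the minima at the two ends of the path at ωB97M-V/def2-TZVP//B3LYP-D3(BJ)/def2-SVP in the gas phase. It also has a 9.9 kcal/mol reaction energy in electronic energy between the minima at the two ends of the path at B3LYP-D3(BJ)/def2-SVP in the gas phase. The step costs a 21.1 kcal/mol reaction energy in electronic energy between the separate, relaxed molecules of the two sides at ωB97M-V/def2-TZVP//B3LYP-D3(BJ)/def2-SVP in the gas phase. The blind forecast of 10.0 kcal/mol for the reaction energy in electronic energy between the separate, relaxed molecules of the two sides at ωB97M-V/def2-TZVP//B3LYP-D3(BJ)/def2-SVP in the gas phase came out 11.1 kcal/mol too low.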